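Let us stand at the reactant end of the path, with every bond still as drawn, and put the whole reaction on the board: `N#Cc1ccc([C:2]2=[CH:1][CH2:5][S:8][CH:6]=[CH:9]2)cc1>>N#Cc1ccc(/[C:2]([CH:1]=[CH2:5])=[CH:9]/[CH:6]=[S:8])cc1`. Take the left side slowly. There is a ring of six members, and it holds one sulfur atom and five carbons. Going round it, we pass S8, C5, C1, C2, C9 and C6, and then we are back at S8. C5 is the saturated carbon, a methylene group joined to S8 and to C1. The drawing gives the ring two double bonds, C1-C2 and C9-C6, and these are linked through the single bond C2-C9. C2 also carries a benzene ring, and that benzene ring bears the cyano group. Neither of these two groups changes in the drawing.

Now the right side. S8 is bonded to C6 alone, as a thiocarbonyl end. C5 has become a methylene end on C1, and the chain runs through C2 and C9 to C6. As drawn, from left to right, this step is a six-electron ring opening of a 2H-thiopyran, in which the bond from sulfur to the saturated ring carbon breaks, to an open-chain thiocarbonyl compound with a cis middle double bond. So one bond breaks, and that bond is S8-C5. Reading across the two drawings, S8-C6 rises to a double bond, C5-C1 rises to a double bond and C2-C9 rises to a double bond. C1-C2 drops to a single bond, and so does C9-C6.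

We take S8-C5 as our bond to watch along the path. For the board, what follows is electronic energy at B3LYP-D3(BJ)/def2-SVP in the gas phase wherever nothing else is named, with each barrier counted from the minimum at the reactant end of the path. Bond orders are Wiberg bond orders in the IAO basis.

Where do S8-C5 and the energy stand part of the way up the climb? 25% into the stretch of the path in which the bonds change, the electronic energy at B3LYP-D3(BJ)/def2-SVP in the gas phase stands at 15.6 kcal/mol above the minimum at the reactant end of the path; S8-C5 is 2.20 Å long (bond order 0.80). Where along the stretch is S8-C5 midway through its change? S8-C5 reaches half of its change at 48% of the stretch of the path in which the bonds change. The path has a single stage.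

How high is the climb? The calculation finds a barrier of 24.5 kcal/mol in electronic energy above the minimum at the reactant end of the path at B3LYP-D3(BJ)/def2-SVP in the gas phase. Beside it stands a barrier of 32.5 kcal/mol in electronic energy above the minimum at the reactant end of the path at ωB97M-V/def2-TZVP//B3LYP-D3(BJ)/def2-SVP in the gas phase.

Where does the transition state lie? 71% of the stretch of the path in which the bonds change lies before the transition state. And how far has the breaking bond come at that saddle point? Early or late is judged here by the bond order: the breaking bond has come 79% of its way at the transition state (early under 40%, late over 60%), which makes it late; the place on the way, in per cent of the stretch, is a second measure.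

We look at S8-C5 once more. 75% into the stretch of the path in which the bonds change, the electronic energy at B3LYP-D3(BJ)/def2-SVP in the gas phase stands at 24.5 kcal/mol above the minimum at the reactant end of the path; S8-C5 is 2.68 Å long (bond order 0.25). For the step as drawn, the calculation has a 22.6 kcal/mol reaction energy in electronic energy between the minima at the two ends of the path at B3LYP-D3(BJ)/def2-SVP in the gas phase.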